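Two bonds have to be made in `O=C(C(F)(F)F)[C:5]#[N+:7][S-:6].CS[CH:9]=[CH2:1]>>CS[C@@H:9]1[S:6][N:7]=[C:5](C(=O)C(F)(F)F)[CH2:1]1`: C5-C1 and S6-C9. None is drawn as broken outright. As drawn, from left to right, this step is a 1,3-dipolar cycloaddition of a nitrile sulfide to an alkene.

One reactant is a chain of three atoms, C5, N7 and S6, with a triple bond drawn between C5 and N7 and a single bond between N7 and S6. C5 also carries a carbonyl group, and the carbonyl carbon in turn carries the trifluoromethyl group. The other reactant is an alkene with a double bond between C9 and C1: C9 carries the sulfur of the methylthio group, and C1 is a methylene end. The product `CS[C@H:9]1[CH2:1][C:5](C(=O)C(F)(F)F)=[N:7][S:6]1` holds a five-membered ring. That ring runs from C9 through S6, N7, C5 and C1 and back to C9, so S6 enters the ring, while the methylthio sulfur stays outside it on C9. In the drawing, C1-C9 drops to a single bond and C5-N7 drops to a double bond. The carbonyl group, the trifluoromethyl group and the methyl group are drawn alike on both sides. The drawing itself gives neither the height of the barrier, nor its place on the path, nor the order in which the two new bonds appear.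

Progress is followed through the two new bonds, and by bond order is meant the Wiberg bond order in the IAO basis. Unless something else is named, an energy here is an electronic energy at B3LYP-D3(BJ)/def2-SVP in the gas phase, and a barrier is counted from the complex of the two partners.

Where does the transition state lie? The transition state lies at 18% of the stretch of the path in which the bonds change. How high does it stand? The calculation gives a 6.4 kcal/mol barrier in electronic energy above the complex of the two partners at B3LYP-D3(BJ)/def2-SVP in the gas phase. A further calculation on the same geometry has a 9.6 kcal/mol barrier in electronic energy above the complex of the two partners at ωB97M-V/def2-TZVP//B3LYP-D3(BJ)/def2-SVP in the gas phase. How far have the two forming bonds come at that point? The two forming bonds have made 18% of their change in bond order at the transition state, on average: by that measure (under 40% early, over 60% late) it is early; where it lies on the way, in per cent of the stretch, is another measure. Which of the two has come further there? At the transition state, C5-C1 is further along than S6-C9. The path has a single stage.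

The pair to look at next is C5-C1 with S6-C9: at 25% of the stretch of the path in which the bonds change the electronic energy at B3LYP-D3(BJ)/def2-SVP in the gas phase is 5.5 kcal/mol above the complex of the two partners, with C5-C1 at 2.01 Å (bond order 0.45), S6-C9 at 3.33 Å (0.17). Do these two bonds change together or one after the other? Along the path S6-C9 lags behind C5-C1. C5-C1 is half changed at 27% of the stretch of the path in which the bonds change, and S6-C9 is half changed at 62% of that stretch.

The bond to look at now is S6-C9: at 100% of the stretch of the path in which the bonds change the electronic energy at B3LYP-D3(BJ)/def2-SVP in the gas phase is 29.5 kcal/mol below the complex of the two partners, with C5-C1 at 1.51 Å (bond order 0.99), S6-C9 at 2.04 Å (0.84). The point at 100% of that stretch is not the path's end: its energy stands 12.1 kcal/mol above the minimum at the product end of the path. The calculation places the two ends of the path at a reaction energy of -41.6 kcal/mol in electronic energy between the minima at the two ends of the path at B3LYP-D3(BJ)/def2-SVP in the gas phase. This step's reaction energy is better taken from ωB97M-V/def2-TZVP, which on the same geometries gives -53.6 kcal/mol.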